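Which bonds have to be made and broken, and between which labelled atoms, can be read from the drawn reaction: `COC(=O)[c:10]1[n:6][n:1][cH:3][n:9][n:4]1.C1CC1[C:8]#[CH:5]>>COC(=O)[C@@:10]12[N:6]=[N:1][C@@H:3]([N:9]=[N:4]1)[CH:5]=[C:8]2C1CC1`. The step drawn here, read from left to right, is a Diels-Alder reaction of an azine with an alkyne.

C10-C8 and C3-C5 are the two new bonds, and the drawing marks no bond as broken. The remaining changes lie in bonds that keep their two partners. C8-C5, the triple bond of the reactant, becomes a double bond in the product. In the nitrogen-containing ring, C10-N4, C10-N6, N1-C3 and N9-C3 each drop to a single bond, whereas N4-N9 and N6-N1 each rise to a double bond.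

The first reactant is a six-membered ring of four nitrogen atoms and two carbon atoms, with a methyl ester group on one of the carbons. That carbon is C10, bonded within the ring to N4 and N6. The other ring carbon, C3, carries a hydrogen and is bonded to N1 and N9. The second reactant is a terminal alkyne: C8 carries a cyclopropyl group and C5 carries a hydrogen.

The product is a bicyclic molecule in which C10 and C3 are the bridgehead atoms. Three bridges of two atoms each connect them: N6 and N1, N4 and N9, and C8 and C5. Each bridge contains a double bond. C10 now has four bonds to atoms other than hydrogen: to the ester carbon, N4, N6 and C8.

All energies are electronic energies in the gas phase; the two levels differ in how the energy is computed, not in the structures: the geometries are those of B3LYP-D3(BJ)/def2-SVP; a reaction energy is the difference between the separate, relaxed molecules of the two sides. For this step the calculation gives a reaction energy of -42.9 kcal/mol at B3LYP-D3(BJ)/def2-SVP and of -37.6 kcal/mol at B3LYP-D3(BJ)/def2-TZVP: the reaction energy shifts by +5.3 kcal/mol. Over 182 counted steps of this class, the shift has a median of +5.2 kcal/mol, eight of ten from +4.1 kcal/mol to +6.1 kcal/mol; this step, one of those counted, lies inside that span. For a further step in this class, its reaction energy at B3LYP-D3(BJ)/def2-SVP plus 5.2 kcal/mol stands for the one at B3LYP-D3(BJ)/def2-TZVP, usually to within 1.1 kcal/mol (how far that span reaches from its median); such a margin covers the move from one level to the other and says nothing of the error left at the second. Worked on this step, -42.9 kcal/mol plus 5.2 kcal/mol makes -37.7 kcal/mol, against -37.6 kcal/mol at B3LYP-D3(BJ)/def2-TZVP, 0.1 kcal/mol away, inside the margin; without the median shift the two values lie 5.3 kcal/mol apart.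

How often such an estimate holds was counted on some computed cases of the class; for further cases it may hold less often.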